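`COC(=O)C[N:5]=[N+:6]=[N-:9].COC[C:3]#[N:1]`

Swap the group on C3 of a nitrile from 3,5-difluorophenyl to methoxymethyl: what happens to the barrier for closing the ring with an azide?

Start with the drawings. The methoxymethyl member runs `COC(=O)C[N:5]=[N+:6]=[N-:9].COC[C:3]#[N:1]>>COC[c:3]1[n:5](CC(=O)OC)[n:6][n:9][n:1]1`, and the 3,5-difluorophenyl member runs `COC(=O)C[N:5]=[N+:6]=[N-:9].Fc1cc(F)cc([C:3]#[N:1])c1>>COC(=O)C[n:5]1[n:6][n:9][n:1][c:3]1-c1cc(F)cc(F)c1`. You will see that the azide `COC(=O)C[N:5]=[N+:6]=[N-:9]` is the partner in both. Its N5 carries the methylene end of the ester arm, N6 sits in the middle, and N9 is the terminal nitrogen. The nitrile brings C3 and N1. Read across the arrow and you find two new bonds: N5-C3 forms and N9-N1 forms, and a five-membered ring results.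

Where does the change sit? Directly on C3, an atom that gains a bond. In one member C3 carries a methylene with a methoxy group on it; in the other it carries a phenyl ring with two fluorine atoms.

That leaves three open questions. Does the barrier respond? Do the two new bonds stand differently at the transition state? Does the end of the step shift?

Take the barrier. Unless something else is named, barriers are counted from the separated molecules and given in electronic energy, in the gas phase, at ωB97M-V/def2-TZVP//B3LYP-D3(BJ)/def2-SVP. With that settled, the calculation finds that from the 3,5-difluorophenyl member to the methoxymethyl member the barrier in electronic energy above the separated molecules at ωB97M-V/def2-TZVP//B3LYP-D3(BJ)/def2-SVP in the gas phase goes down by 3.3 kcal/mol, from 23.8 kcal/mol to 20.5 kcal/mol.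

Now the transition states. Bond orders are Wiberg bond orders in the IAO basis, at B3LYP-D3(BJ)/def2-SVP. The group stands on C3. The bond to ask about is N5-C3, and then N9-N1. How far has each come in each member, and how evenly do they change? The two members are about the same in the mean share of their change in bond order that the two forming bonds have made, the share of its change in bond order that N5-C3 has made, the share of its change in bond order that N9-N1 has made and the synchronicity, all at the transition state. Where does the saddle point lie on the path? The transition state is early in both members.

What about the products? Each member ends in the same kind of ring, and the calculation sets the two side by side: the reaction energy in electronic energy between the separate, relaxed molecules of the two sides at ωB97M-V/def2-TZVP//B3LYP-D3(BJ)/def2-SVP in the gas phase for the methoxymethyl member, -37.4 kcal/mol, is lower than that for the 3,5-difluorophenyl member, -34.5 kcal/mol.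

Finally, look at the two barriers again: the barrier in electronic energy above the separated molecules at B3LYP-D3(BJ)/def2-SVP in the gas phase for the methoxymethyl member, 14.1 kcal/mol, is lower than that for the 3,5-difluorophenyl member, 18.2 kcal/mol.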